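Question: how high is the barrier for the addition of `[O-][N+]#CCl` to `CC(=O)OC1=CCCCC1`, and which numbers can carry that name?

Read the structures as drawn. In `Cl[C:6]#[N+:2][O-:4]` the carbon C6 bears a chlorine atom and is triply bonded to N2, which carries a formal positive charge; O4 on N2 carries the negative one. In `CC(=O)O[C:7]1=[CH:9]CCCC1` the double bond C9-C7 lies in a six-membered ring. C7 bears the acetoxy group, C9 bears a hydrogen atom. In the product `CC(=O)O[C@:7]12CCCC[C@H:9]1[C:6](Cl)=[N:2][O:4]2` C6-C9 and O4-C7 are new bonds, C9-C7 drops to a single bond, and C6-N2 drops to a double bond. The reacting atoms form a ring of five atoms at the transition state.

The forecaster reasoned that the acetoxy group would feed electrons into the double bond and that the chlorine would make the other partner a good acceptor for them. That pairing was expected to keep the barrier down. The forecaster thought that the fully substituted C7 and the new ring fusion would push the barrier back up somewhat. For the reaction energy the forecaster argued that trading pi bonds for two sigma bonds should release much energy, and it reasoned that the lost conjugation of the acetoxy group with the double bond would trim the gain.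

Now the convention: barriers are counted from the separated molecules; unless something else is named they are given in electronic energy, in the gas phase, at ωB97M-V/def2-TZVP//B3LYP-D3(BJ)/def2-SVP. For this saddle point the calculation gives a barrier of 10.1 kcal/mol in electronic energy above the separated molecules at ωB97M-V/def2-TZVP//B3LYP-D3(BJ)/def2-SVP in the gas phase. The blind forecast of 12.0 kcal/mol for the barrier in electronic energy above the separated molecules at ωB97M-V/def2-TZVP//B3LYP-D3(BJ)/def2-SVP in the gas phase was 1.9 kcal/mol too high, which counts as a hit. The two sides of the equation are joined by a reaction energy in electronic energy between the separate, relaxed molecules of the two sides at ωB97M-V/def2-TZVP//B3LYP-D3(BJ)/def2-SVP in the gas phase that comes to -65.5 kcal/mol. On that energy, the blind forecast of -40.0 kcal/mol for the reaction energy in electronic energy between the separate, relaxed molecules of the two sides at ωB97M-V/def2-TZVP//B3LYP-D3(BJ)/def2-SVP in the gas phase was 25.5 kcal/mol too high.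

Next, the starting point of the count. The two partners form a complex, and the same saddle point then stands for a barrier of 16.1 kcal/mol in electronic energy above the complex of the two partners at ωB97M-V/def2-TZVP//B3LYP-D3(BJ)/def2-SVP in the gas phase. At the level of the geometries, counted from the complex of the two partners the barrier in electronic energy at B3LYP-D3(BJ)/def2-SVP in the gas phase is 9.2 kcal/mol higher than counted from the separated molecules. One caution: in a basis of this size each partner borrows the other's basis functions once the two are close, which lowers the complex and the transition state by a few kcal/mol against the separated molecules (basis-set superposition).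

Then the level of theory. Side by side, with the saddle point and the minima on both sides kept as optimised at B3LYP-D3(BJ)/def2-SVP, the barrier in electronic energy above the separated molecules in the gas phase comes to 3.5 kcal/mol at B3LYP-D3(BJ)/def2-SVP, 13.0 kcal/mol at M06-2X/def2-TZVP, 4.6 kcal/mol at PBE0-D3(BJ)/def2-SVP and 10.1 kcal/mol at ωB97M-V/def2-TZVP. As shifts, set against B3LYP-D3(BJ)/def2-SVP, M06-2X/def2-TZVP//B3LYP-D3(BJ)/def2-SVP raises the barrier, counted from the separated molecules, by 9.5 kcal/mol, both in electronic energy in the gas phase. Likewise, set against B3LYP-D3(BJ)/def2-SVP, PBE0-D3(BJ)/def2-SVP//B3LYP-D3(BJ)/def2-SVP raises the barrier, counted from the separated molecules, by 1.1 kcal/mol, both in electronic energy in the gas phase.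

The medium comes at the end. For acetonitrile, going from the gas phase to a conductor-like polarizable continuum model of acetonitrile at B3LYP-D3(BJ)/def2-SVP, in electronic energy, raises the barrier, counted from the separated molecules, by 2.6 kcal/mol, and going from the gas phase to the SMD (solvation model based on density) continuum model of acetonitrile at B3LYP-D3(BJ)/def2-SVP, in electronic energy, raises the barrier, counted from the separated molecules, by 1.6 kcal/mol. For toluene, going from the gas phase to a conductor-like polarizable continuum model of toluene at B3LYP-D3(BJ)/def2-SVP, in electronic energy, raises the barrier, counted from the separated molecules, by 1.4 kcal/mol, and going from the gas phase to the SMD (solvation model based on density) continuum model of toluene at B3LYP-D3(BJ)/def2-SVP, in electronic energy, raises the barrier, counted from the separated molecules, by 1.4 kcal/mol.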